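What does the calculation give for this step, and how close did a forecast made from the structures alone come?

Let us begin with what the forecaster had in front of it. The forecaster could see the two structures, the bonds that change, the level, the medium and what was asked, and none of the calculation's numbers. You can read the same drawing, so let us go through it slowly: `[CH4:2].C=[CH:4][N+:6]([O-:3])=[CH2:5]>>[OH:3][N:6]=[CH2:5].C=[CH:4][CH3:2]`. Partner A is `C=[CH:4][N+:6](=[CH2:5])[O-:3]`, which bears O3, C4, C5 and N6, and partner B is `[CH4:2]`, which bears H2 and C2. N6 carries a formal positive charge and O3 a formal negative one. N6 has three neighbours, namely O3, C4 and C5, and C4 is the inner carbon of a vinyl group. C2-C4 and O3-H2 form, and C4-N6 and C2-H2 break. On the product side the former H2 sits on O3, the vinyl group sits on C2, and both formal charges are gone.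

From there the forecaster began to reason. The forecaster pictured C2 adding to C4 and H2 migrating to O3, with C4-N6 cleaved in the same event. The forecaster reasoned that an unactivated carbon-hydrogen bond of methane must be broken, and that this should weigh heavily on the barrier. It reasoned that methane would offer no polarization and no stabilization for a hydrogen in transit. The forecaster expected the transfer from carbon to oxygen to be the hardest part, with C2-H2 strongly stretched and H2 shared between C2 and O3. The forecaster expected C4-N6 to stretch well past its starting length and remain unsevered, since its cleavage should be coupled to the incoming C2. With breaking and forming roughly balanced and a strong release of energy, the transition state should sit in the middle of the path.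

Now we can turn to the calculation, beginning with the frontier orbitals of the two partners: the gap from the HOMO of partner A to the LUMO of partner B at B3LYP-D3(BJ)/def2-SVP, 8.2 eV, is smaller than the gap from the HOMO of partner B to the LUMO of partner A at B3LYP-D3(BJ)/def2-SVP, 9.1 eV. The saddle point of this step has a single imaginary frequency of 525i cm-1. To see what moves in that mode, look at the two bonds on C2: C2-H2 makes up 46% of the stretching of the four forming and breaking bonds in the imaginary mode, and C2-C4 makes up 42% of the stretching of the four forming and breaking bonds in the imaginary mode. The other two bonds make up the remainder: O3-H2 makes up 10% of the stretching of the four forming and breaking bonds in the imaginary mode, and C4-N6 makes up 2% of the stretching of the four forming and breaking bonds in the imaginary mode.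

Next comes the height of the climb. Barriers are counted from the separated molecules; unless something else is named they are given in electronic energy, in the gas phase, at ωB97M-V/def2-TZVP//B3LYP-D3(BJ)/def2-SVP. On the geometries optimised at B3LYP-D3(BJ)/def2-SVP, the saddle point's and those of the minima on both sides, the barrier in electronic energy above the separated molecules in the gas phase comes to 66.1 kcal/mol at B3LYP-D3(BJ)/def2-SVP, 67.3 kcal/mol at M06-2X/def2-TZVP and 67.9 kcal/mol at ωB97M-V/def2-TZVP. The blind forecast of 55.0 kcal/mol for the barrier in electronic energy above the separated molecules at ωB97M-V/def2-TZVP//B3LYP-D3(BJ)/def2-SVP in the gas phase came out 12.9 kcal/mol too low.

Let us take the geometry of the saddle point next, starting with the bond that ties the vinyl group to nitrogen, where the calculation has C4-N6 measuring 1.45 Å at the reactant end of the path and C4-N6 measuring 1.52 Å at the transition state. The forecast of 1.95 Å for C4-N6 came out 0.43 Å too long. The bond from carbon to the migrating hydrogen comes next, with C2-H2 measuring 1.10 Å at the reactant end of the path and C2-H2 measuring 1.68 Å at the transition state. The forecast of 1.35 Å for C2-H2 came out 0.33 Å too short. The two new bonds have C2-C4 measuring 2.01 Å and O3-H2 measuring 1.04 Å.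

The last question is where the transition state stands on the path, and for that we need one convention: bond orders are Wiberg bond orders in the IAO basis and charges are IAO charges, at B3LYP-D3(BJ)/def2-SVP. Compare the two breaking bonds first: the bond order of C2-H2 at the transition state, 0.17, is smaller than that of C4-N6, 0.83. For the two forming bonds, the bond order of O3-H2 at the transition state, 0.65, is larger than that of C2-C4, 0.53. Between the partners, partner B has given up 0.09 e of charge at the transition state, and partner A has taken up 0.09 e of charge at the transition state. Bond by bond, C2-C4 has made 51% of its change in bond order at the transition state, and O3-H2 has made 76% of its change in bond order. On the breaking side, C4-N6 has made 13% of its change in bond order, and C2-H2 has made 82% of its change in bond order. On average the four forming and breaking bonds stand at 56% of their change in bond order. The blind forecast that the transition state would be central holds: the transition state is central.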